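As drawn, `CC(=O)/[CH:5]=[N+:1](/C)[O-:6].C[C:9]#[C:8]c1ccco1>>CC(=O)[C@@H:5]1[N:1](C)[O:6][C:9](C)=[C:8]1c1ccco1` places an acetyl group on C5, which is doubly bonded to N1. N1 also carries a methyl group and O6, with a formal positive charge on N1 and a formal negative charge on O6. The alkyne carries a furan ring on C8 and a methyl group on C9. The step drawn here, read from left to right, is a 1,3-dipolar cycloaddition of a nitrone to an alkyne. Two bonds form, C5-C8 and O6-C9. C5-N1 drops to a single bond, and the triple bond C8-C9 drops to a double bond. The forecaster reasoned that the acetyl group would make the nitrone a better acceptor. It expected the furan ring and the methyl group to push electron density into the triple bond. It also expected the bending of the alkyne at both ends to add to the barrier. The forecaster reasoned that two new single bonds would replace one nitrone pi bond and one alkyne pi bond. It expected the new double bond to conjugate with the furan ring. It expected a strongly downhill step.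

The question now is the height of the barrier, and the level is ωB97M-V/def2-TZVP//B3LYP-D3(BJ)/def2-SVP in the gas phase, the energies are given in electronic energy and a barrier is counted from the separated molecules, unless something else is named. The calculation gives a barrier of 10.9 kcal/mol in electronic energy above the separated molecules at ωB97M-V/def2-TZVP//B3LYP-D3(BJ)/def2-SVP in the gas phase. The blind forecast of 18.0 kcal/mol for the barrier in electronic energy above the separated molecules at ωB97M-V/def2-TZVP//B3LYP-D3(BJ)/def2-SVP in the gas phase proved 7.1 kcal/mol too high. The next kind of energy carries a barrier of 11.7 kcal/mol in electronic energy with zero-point energy above the separated molecules at ωB97M-V/def2-TZVP//B3LYP-D3(BJ)/def2-SVP in the gas phase. Enthalpy comes to a barrier of 11.3 kcal/mol in enthalpy above the separated molecules at ωB97M-V/def2-TZVP//B3LYP-D3(BJ)/def2-SVP in the gas phase. The harmonic treatment of the free energy brings a barrier of 25.3 kcal/mol in free energy (harmonic, 1 atm) above the separated molecules at ωB97M-V/def2-TZVP//B3LYP-D3(BJ)/def2-SVP in the gas phase. Treating the low modes after Grimme brings a barrier of 25.9 kcal/mol in free energy (low modes after Grimme, 1 atm) above the separated molecules at ωB97M-V/def2-TZVP//B3LYP-D3(BJ)/def2-SVP in the gas phase. The standard state of a free energy for dissolved molecules is a fixed molar concentration of each species, where a gas is referred to a fixed pressure. On the molar standard state the harmonic treatment gives a barrier of 23.4 kcal/mol in free energy (harmonic, 1 M) above the separated molecules at ωB97M-V/def2-TZVP//B3LYP-D3(BJ)/def2-SVP in the gas phase. The treatment after Grimme there gives a barrier of 24.0 kcal/mol in free energy (low modes after Grimme, 1 M) above the separated molecules at ωB97M-V/def2-TZVP//B3LYP-D3(BJ)/def2-SVP in the gas phase.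

The same geometries also serve for other levels, and the barrier in electronic energy above the separated molecules in the gas phase, always with the saddle point and the minima on both sides as optimised at B3LYP-D3(BJ)/def2-SVP, comes to 7.3 kcal/mol at B3LYP-D3(BJ)/def2-SVP, 12.9 kcal/mol at M06-2X/def2-TZVP, 10.6 kcal/mol at PBE0-D3(BJ)/def2-TZVP, 14.8 kcal/mol at ωB97X-D/def2-TZVP and 10.9 kcal/mol at ωB97M-V/def2-TZVP. Taking these levels in turn, with B3LYP-D3(BJ)/def2-SVP as the reference, M06-2X/def2-TZVP//B3LYP-D3(BJ)/def2-SVP gives a barrier, counted from the separated molecules, that is 5.6 kcal/mol higher, in electronic energy in the gas phase. Likewise, with B3LYP-D3(BJ)/def2-SVP as the reference, PBE0-D3(BJ)/def2-TZVP//B3LYP-D3(BJ)/def2-SVP gives a barrier, counted from the separated molecules, that is 3.3 kcal/mol higher, in electronic energy in the gas phase. The third comparison runs the same way: with B3LYP-D3(BJ)/def2-SVP as the reference, ωB97X-D/def2-TZVP//B3LYP-D3(BJ)/def2-SVP gives a barrier, counted from the separated molecules, that is 7.5 kcal/mol higher, in electronic energy in the gas phase. Continuum solvent models come last, and going from the gas phase to a conductor-like polarizable continuum model of toluene at B3LYP-D3(BJ)/def2-SVP, in electronic energy, raises the barrier, counted from the separated molecules, by 2.0 kcal/mol. Going from the gas phase to the SMD (solvation model based on density) continuum model of toluene at B3LYP-D3(BJ)/def2-SVP, in electronic energy, raises the barrier, counted from the separated molecules, by 3.3 kcal/mol. Going from the gas phase to a conductor-like polarizable continuum model of acetonitrile at B3LYP-D3(BJ)/def2-SVP, in electronic energy, raises the barrier, counted from the separated molecules, by 3.6 kcal/mol. Going from the gas phase to the SMD (solvation model based on density) continuum model of acetonitrile at B3LYP-D3(BJ)/def2-SVP, in electronic energy, raises the barrier, counted from the separated molecules, by 4.4 kcal/mol.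

What remains is where the step leads. The path has a reaction energy of -43.1 kcal/mol in electronic energy between the minima at the two ends of the path at ωB97M-V/def2-TZVP//B3LYP-D3(BJ)/def2-SVP in the gas phase. The separated molecules give a reaction energy of -53.3 kcal/mol in electronic energy between the separate, relaxed molecules of the two sides at ωB97M-V/def2-TZVP//B3LYP-D3(BJ)/def2-SVP in the gas phase. The blind forecast of -38.0 kcal/mol for the reaction energy in electronic energy between the separate, relaxed molecules of the two sides at ωB97M-V/def2-TZVP//B3LYP-D3(BJ)/def2-SVP in the gas phase proved 15.3 kcal/mol too high.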